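`O=C[C:2]([CH:3]=[CH2:1])=[CH2:7].C/[N:9]=[CH:4]/c1ccncc1`

What sits on the reacting atoms? All four members start from the same diene, `[CH2:1]=[CH:3][C:2](=[CH2:7])C=O`, in which C2 carries a formyl group and stands between C7 and C3, with C1 at the end of the other arm. The partner is an imine with a methyl group on N9 and a varying group on C4. Drawn for the 4-pyridyl member, the reaction is `O=C[C:2]([CH:3]=[CH2:1])=[CH2:7].C/[N:9]=[CH:4]/c1ccncc1>>C[N:9]1[CH2:1][CH:3]=[C:2](C=O)[CH2:7][C@@H:4]1c1ccncc1`, and it leads to the product `C[N:9]1[CH2:1][CH:3]=[C:2](C=O)[CH2:7][C@@H:4]1c1ccncc1`. Two bonds form, C7-C4 and C1-N9, and the reacting atoms make a ring of six atoms at the transition state. As drawn, C2-C3 rises to a double bond, while C7-C2, C3-C1 and C4-N9 each drop to a single bond.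

What differs between the members? Only the group on C4, the imine carbon that must bond to C7. The partners are `C/[N:9]=[CH:4]/c1ccncc1`, `C/[N:9]=[CH:4]/C1CC1`, `C/[N:9]=[CH:4]/C1OCCO1` and `CC/[CH:4]=[N:9]/C`. Three of them carry a ring on C4, and one carries an open chain. In the 4-pyridyl member that ring has six atoms, with its nitrogen opposite the point of attachment. In the cyclopropyl member it is a carbon ring of three atoms. In the 1,3-dioxolan-2-yl member, C4 is bonded to a ring carbon that stands between two oxygens in a ring of five atoms. The ethyl member has a two-carbon chain on C4.

What could be guessed from these drawings? The forecaster expected that the 4-pyridyl member would have the lowest barrier. It reasoned that this flat ring would conjugate with the imine and draw density from C4. The forecaster judged that cyclopropyl would come next, with its bent bonds conjugating with the imine. Ethyl should sit above cyclopropyl, with no conjugation to offer. The forecaster expected that the 1,3-dioxolan-2-yl member would have the highest barrier. It reasoned that the two oxygen lone pairs close to C4 would repel the diene.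

How high are the barriers? Unless the sentence names something else, read every energy as electronic energy at ωB97M-V/def2-TZVP on geometries from B3LYP-D3(BJ)/def2-SVP in the gas phase and every barrier as measured from the separated molecules. Each member's transition state is the endo one; the exo paths are not compared here. The blind forecast that the barriers would rise in the order the 4-pyridyl member, the cyclopropyl member, the ethyl member and the 1,3-dioxolan-2-yl member does not hold: in rising order of the barrier in electronic energy above the separated molecules at ωB97M-V/def2-TZVP//B3LYP-D3(BJ)/def2-SVP in the gas phase: the 4-pyridyl member, 21.3 kcal/mol, and the 1,3-dioxolan-2-yl member, 21.9 kcal/mol, about the same; the ethyl member, 24.2 kcal/mol, and the cyclopropyl member, 24.5 kcal/mol, about the same. The four members span a range of 3.2 kcal/mol between the lowest and the highest value of the barrier in electronic energy above the separated molecules at ωB97M-V/def2-TZVP//B3LYP-D3(BJ)/def2-SVP in the gas phase in the series.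

Which other quantity changes from member to member? The reaction energy comes next. In rising order of the reaction energy in electronic energy between the separate, relaxed molecules of the two sides at ωB97M-V/def2-TZVP//B3LYP-D3(BJ)/def2-SVP in the gas phase: the 1,3-dioxolan-2-yl member, -39.9 kcal/mol; the cyclopropyl member, -37.4 kcal/mol, and the 4-pyridyl member, -37.1 kcal/mol, and the ethyl member, -36.7 kcal/mol, about the same.

Now to the saddle point itself. By bond order is meant the Wiberg bond order in the IAO basis, by charge the IAO charge, at B3LYP-D3(BJ)/def2-SVP. The transition state is early in all four members.

How far have the forming bonds come there? The two forming bonds have made 40% of their change in bond order on average at the transition state of the 4-pyridyl member, and the two forming bonds have made 40% of their change in bond order on average at the transition state of the cyclopropyl member. The two forming bonds have made 38% of their change in bond order on average at the transition state of the 1,3-dioxolan-2-yl member, and the two forming bonds have made 38% of their change in bond order on average at the transition state of the ethyl member.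

How evenly do the two bonds change? In rising order of the synchronicity at the transition state: the 4-pyridyl member, 0.78; the cyclopropyl member, 0.89, and the 1,3-dioxolan-2-yl member, 0.90, about the same; the ethyl member, 0.98. At the transition state of the ethyl member, C1-N9 and C7-C4 are about equally far along.

What charge does the imine nitrogen carry at this point? In rising order of the charge on N9 at the transition state: the 1,3-dioxolan-2-yl member, -0.28 e; the ethyl member, -0.25 e, and the cyclopropyl member, -0.24 e, and the 4-pyridyl member, -0.23 e, about the same.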